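Which groups sit on the reacting atoms in `C[B:5](C)[CH2:7]/[CH:3]=[CH:9]/Oc1ccccc1>>C[B:5](C)[C@H:9](Oc1ccccc1)[CH:3]=[CH2:7]`? In the reactant, boron B5 carries two methyl groups, and its third substituent is the methylene carbon C7. C7 is bonded to C3, which bears one hydrogen and is joined by a double bond to C9. C9 bears one hydrogen and a phenoxy group, attached through its oxygen, and C7 and that oxygen are drawn trans across the double bond. No atom carries a formal charge.

The step drawn here, read from left to right, is a 1,3-borotropic shift of an allylboron compound.

Which bonds change between these labelled atoms? Four bonds are involved, and all of them lie among B5 and the chain C7, C3, C9. B5-C9 forms. B5-C7 breaks. C7-C3 rises to a double bond. C3-C9 drops to a single bond. The two methyl groups stay on B5, and the phenoxy group stays on C9. No hydrogen changes its carbon, and no atom enters or leaves, so reactant and product are isomers.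

What is new in the product? Boron is now attached to C9, the carbon that carries the phenoxy group. C9 therefore bears four different substituents: B5, the oxygen, C3 and one hydrogen. It is a stereocentre, drawn as a single configuration. C3 and C7 now form a vinyl group on C9, with C7 as its methylene end. B5 again has three carbon neighbours, and none of its bonds to the methyl groups is touched.

Both barriers are electronic energies in the gas phase, counted from the reactant at its lowest located minimum, on geometries from B3LYP-D3(BJ)/def2-SVP.

13.2 kcal/mol at M06-2X/def2-TZVP, 14.3 kcal/mol at ωB97M-V/def2-TZVP: this step's barrier moves by +1.1 kcal/mol between the two.

Of its class 131 steps are computed alike: for them that move has a median of +1.5 kcal/mol, and eight of ten lie between +1.2 kcal/mol and +1.8 kcal/mol: this step lies under the lower end of that span.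

For a next step of this class computed alike: add the class's median to the barrier at M06-2X/def2-TZVP and allow for 0.3 kcal/mol: in eight of ten or more of these steps the sum lay that near the barrier at ωB97M-V/def2-TZVP.

This step's own sum, 14.7 kcal/mol, misses its barrier at ωB97M-V/def2-TZVP by 0.4 kcal/mol: more than the allowance; without the median added the miss is 1.1 kcal/mol; this step is one of the 131 steps counted.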